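Let me look at what is drawn. `c1cc(C[C:5](Cc2ccoc2)=[O+:1][O-:6])co1>>c1cc(C[C:5]2(Cc3ccoc3)[O:6][O:1]2)co1`. C5 carries O1 and two methylene groups. Each methylene group leads on to a five-membered ring with one oxygen in it. The two arms are identical as drawn. No bond in those rings changes. O1 bears the formal plus charge and is double-bonded to C5. O6 sits on O1 and bears the formal minus charge. On the right-hand side both formal charges are gone. C5-O6 is a new bond. C5-O1 drops to a single bond. The oxygen-oxygen bond stays. The new ring is built from C5, O1 and O6. The product therefore holds a three-membered ring of one carbon and two oxygens. As drawn, from left to right, this step is a closure of a carbonyl oxide to a dioxirane.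

Now I list what is open. How high is the saddle point between these two structures? From which point do I count? How far does the number move when I change the level of theory? And when I change the medium? I fix the convention now and keep hold of it. Unless something else is named, an energy here is an electronic energy at ωB97M-V/def2-TZVP on geometries from B3LYP-D3(BJ)/def2-SVP in the gas phase, and a barrier is counted from the reactant at its lowest located minimum.

I begin with the plain count. The step has a barrier in electronic energy above the reactant at its lowest located minimum at ωB97M-V/def2-TZVP//B3LYP-D3(BJ)/def2-SVP in the gas phase that comes to 22.1 kcal/mol.

That settles one number for one saddle point. I turn to the starting point next. The reactant end of the path has a minimum of its own, and a count can begin there. The same saddle point then has a barrier in electronic energy above the minimum at the reactant end of the path at ωB97M-V/def2-TZVP//B3LYP-D3(BJ)/def2-SVP in the gas phase that comes to 21.3 kcal/mol.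

I move on to the next question. The structures stay fixed, and only the energy method changes. Keeping the structures of the saddle point and of the minima on both sides as B3LYP-D3(BJ)/def2-SVP gave them, the barrier in electronic energy above the reactant at its lowest located minimum in the gas phase is 25.2 kcal/mol at B3LYP-D3(BJ)/def2-SVP, 22.0 kcal/mol at B3LYP/6-31G(d), 26.2 kcal/mol at PBE0-D3(BJ)/def2-SVP, 26.0 kcal/mol at ωB97X-D/def2-SVP and 22.1 kcal/mol at ωB97M-V/def2-TZVP. I set two of these against the geometry's own level. In electronic energy in the gas phase, the change from B3LYP-D3(BJ)/def2-SVP to B3LYP/6-31G(d)//B3LYP-D3(BJ)/def2-SVP lowers the barrier, counted from the reactant at its lowest located minimum, by 3.2 kcal/mol. In electronic energy in the gas phase, the change from B3LYP-D3(BJ)/def2-SVP to ωB97X-D/def2-SVP//B3LYP-D3(BJ)/def2-SVP moves the barrier, counted from the reactant at its lowest located minimum, by 0.8 kcal/mol, which counts as about the same.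

Last comes the medium. Four continuum treatments are on hand, and I take them one by one. I start with the first solvent, in its two models. Going from the gas phase to a conductor-like polarizable continuum model of acetonitrile at B3LYP-D3(BJ)/def2-SVP, in electronic energy, moves the barrier, counted from the reactant at its lowest located minimum, by 0.8 kcal/mol, which counts as about the same. Going from the gas phase to the SMD (solvation model based on density) continuum model of acetonitrile at B3LYP-D3(BJ)/def2-SVP, in electronic energy, moves the barrier, counted from the reactant at its lowest located minimum, by 0.7 kcal/mol, which counts as about the same. Then I take the second solvent, again in two models. Going from the gas phase to a conductor-like polarizable continuum model of toluene at B3LYP-D3(BJ)/def2-SVP, in electronic energy, moves the barrier, counted from the reactant at its lowest located minimum, by 0.5 kcal/mol, which counts as about the same. Going from the gas phase to the SMD (solvation model based on density) continuum model of toluene at B3LYP-D3(BJ)/def2-SVP, in electronic energy, moves the barrier, counted from the reactant at its lowest located minimum, by 0.5 kcal/mol, which counts as about the same.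

Where does the step lead? The closure has a reaction energy in electronic energy between the minima at the two ends of the path at B3LYP-D3(BJ)/def2-SVP in the gas phase that comes to -20.4 kcal/mol. It also has a reaction energy in electronic energy between the minima at the two ends of the path at ωB97M-V/def2-TZVP//B3LYP-D3(BJ)/def2-SVP in the gas phase that comes to -24.0 kcal/mol.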